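`O=[S:5]1(=O)[CH2:3][CH:9]=[CH:4][C@@H:2]1c1cccc(F)c1>>O=[S:5]=O.Fc1cccc(/[CH:2]=[CH:4]\[CH:9]=[CH2:3])c1`

`O=[S:5]1(=O)[CH2:3][CH:9]=[CH:4][C@H:2]1c1ncco1>>O=[S:5]=O.c1coc(/[CH:2]=[CH:4]\[CH:9]=[CH2:3])n1`

Each of the two reactions drawn here, read from left to right, is a cheletropic loss of sulfur dioxide from a 3-sulfolene to a diene.

The ring stays the same in both reactions: five members, S5, C3, C9, C4 and C2, with two oxygens on S5 and a double bond between C9 and C4. C3 is a plain methylene next to sulfur. C2, on the other side of sulfur, carries one hydrogen and the one group that varies. In both the 3-fluorophenyl member and the oxazol-2-yl member, C3-S5 and C2-S5 break, and sulfur leaves the ring with its two oxygens. No new bond joins atoms that were apart. In the carbon chain left behind, C3-C9 rises to a double bond, C4-C2 rises to a double bond and C9-C4 drops to a single bond. The group on C2 is the one change between the two reactions, and it sits directly on an atom that loses its bond to sulfur. In the 3-fluorophenyl member it is a benzene ring with fluorine meta to the point of attachment. In the oxazol-2-yl member it is a five-membered ring of three carbons, one nitrogen and one oxygen, joined through the carbon between nitrogen and oxygen. Each reaction gives sulfur dioxide and an open-chain diene that keeps the group on its end carbon, C2.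

Each structure is the one optimised in the gas phase, and the solvent model is laid on it by a single point; two barriers that lie 1.0 kcal/mol or less apart count as too close to call; the kind of energy and the level stay the same throughout: electronic energy, at B3LYP-D3(BJ)/def2-SVP; both members' barriers are counted from the reactant at its lowest located minimum. For the 3-fluorophenyl member the barrier in the gas phase is 19.2 kcal/mol, for the oxazol-2-yl member it is 16.5 kcal/mol: the oxazol-2-yl member has the lower one, by 2.7 kcal/mol. The barriers in a conductor-like polarizable continuum model of acetonitrile are 20.8 kcal/mol for the 3-fluorophenyl member and 18.6 kcal/mol for the oxazol-2-yl member; the gap is 2.2 kcal/mol, and the lower barrier is the oxazol-2-yl member's. Set against the gas phase, the conductor-like model of acetonitrile moves the 3-fluorophenyl member's barrier by +1.6 kcal/mol and the oxazol-2-yl member's by +2.1 kcal/mol; with its sign, as the oxazol-2-yl member's barrier less the 3-fluorophenyl member's, the gap reads -2.7 kcal/mol and then -2.2 kcal/mol: a move of 0.5 kcal/mol. With 397 pairs of 293 reactions of this class counted, 0.9 kcal/mol is the median size of a barrier's move and 0.7 kcal/mol that of a gap's; eight of ten gaps move by 1.5 kcal/mol or less; where the gap is called in the gas phase, in 225 pairs, the order holds in the conductor-like model of acetonitrile in 173, turns in 1 and is too close to call in 51; the count holds this pair too. As for a further pair of this class, take the gap in the gas phase as the estimate of the gap in the conductor-like model of acetonitrile, usually to within 1.5 kcal/mol; a single barrier moves further, though by less than twice as much: 0.9 kcal/mol in the median against 0.7 kcal/mol; these numbers are on the change of medium alone, not on how true the continuum model is. For this pair the gap's move is 0.5 kcal/mol: within the 1.5 kcal/mol of eight in ten; the oxazol-2-yl member has the lower barrier in the gas phase and in the conductor-like model of acetonitrile alike: the order holds.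

How often such an estimate holds was counted on some computed cases of the class; for further cases it may hold less often.

Outside that comparison, on the same geometries, the more reliable ωB97M-V/def2-TZVP gives gas-phase barriers of 34.7 kcal/mol for the 3-fluorophenyl member and 32.5 kcal/mol for the oxazol-2-yl member.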